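How high is the barrier for `COB(OC)[C:11]1=[CH:10][C@@H:9]2[C:8](C)=[CH:7][C@H:3]1[C:1](=O)[O:4]2>>COB(OC)[c:11]1[cH:3][cH:7][c:8](C)[cH:9][cH:10]1.O=[C:1]=[O:4]`, and which bonds have to change on the way?

Two bonds have to break, C3-C1 and C9-O4, and no new connection between atoms is made. Everything else is a change of bond order along bonds that are already there.

Start by reading the reactant. It has a six-membered carbon ring that runs C3, C7, C8, C9, C10, C11 and back to C3. C7-C8 and C11-C10 are the two double bonds of that ring as drawn. C3 and C9 stand opposite each other in the ring, and each bears one hydrogen. A lactone bridge joins them: C1, the carbonyl carbon, sits on C3, and O4, the ring oxygen of the lactone, sits on C9. The skeleton is therefore bicyclic, with three two-atom bridges between C3 and C9: C7 and C8, C11 and C10, C1 and O4. C8 carries the methyl group and C11 carries the dimethoxyboryl group.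

Now read toward the products. C1 already holds its carbonyl oxygen, and O4-C1 rises to a double bond, so the bridge leaves as carbon dioxide. C3 and C9 keep their hydrogens and stay in the ring. C3-C7, C3-C11, C8-C9 and C9-C10 gain double-bond character, and C7-C8 and C11-C10 fall in bond order, until the six carbons form the ring of the product. The methyl and dimethoxyboryl groups end up opposite each other on that ring. All of this is one step, with a single saddle point between the reactant and the two products.

What does it cost to reach that saddle point?

Energies are electronic, at B3LYP-D3(BJ)/def2-SVP; the barrier is counted from the minimum at the reactant end of the path; each number in a solvent rests on single points at the gas-phase geometries and is set against the gas phase; 0.5 kcal/mol or less counts as about the same.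

For this step the calculation finds a barrier of 16.3 kcal/mol in the gas phase.

In the conductor-like model acetonitrile lowers the barrier by 1.2 kcal/mol and toluene lowers it by 0.7 kcal/mol.

In SMD acetonitrile lowers the barrier by 1.1 kcal/mol and toluene lowers it by 0.6 kcal/mol.

The conductor-like model and SMD lie within 0.5 kcal/mol of each other in the barrier, for each solvent.

The charges are IAO charges.

The labelled atoms are the ring carbons C3, C7, C8, C9, C10 and C11, the bridge carbon C1 and the bridge oxygen O4; at them C3-C1 and C9-O4 break, O4-C1 rises to a double bond, C3-C7, C3-C11, C8-C9 and C9-C10 gain double-bond character, and C7-C8 and C11-C10 fall in bond order.

At the transition state the labelled atoms bear about as much charge, signs aside, as at the reactant end of the path.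

Of every 100 steps computed alike whose labelled atoms bear about as much charge, signs aside, at the transition state, acetonitrile in the conductor-like model lowers the barrier in 46, leaves it about the same in 36 and raises it in 18: this step is one of the 46 with the lower barrier; in SMD acetonitrile lowers this step's barrier.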